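`CC(C)(C)[S@:6](=[O:4])[S:1][CH2:8]c1ccoc1`

H8-O4 is to be made, H8-C8 and S1-S6 are to be broken: those are the drawn bonds of `CC(C)(C)[S@:6](=[O:4])[S:1][CH2:8]c1ccoc1>>CC(C)(C)[S:6][OH:4].c1cc([CH:8]=[S:1])co1`. As drawn, from left to right, this step is a syn elimination of a thiosulfinate over five centres, giving a thiocarbonyl compound and a sulfenic acid.

What is the reactant? `CC(C)(C)[S@:6](=[O:4])[S:1][CH2:8]c1ccoc1` is a thiosulfinate, its two sulfur atoms joined by S1-S6. S6 is drawn as a stereocentre and bears a tert-butyl group and O4, the latter by a double bond. S1 bears C8, a methylene carbon with H8 and a second hydrogen. C8 is bonded to a furan ring, at the ring carbon next but one to the ring oxygen.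

Where does H8 go? H8 passes from C8 to O4, and S1-S6 breaks in the same step. At the saddle point the reacting atoms H8, C8, S1, S6 and O4 form a ring of five atoms.

What happens to the two bonds that remain? C8-S1 rises to a double bond, and S6-O4 drops to a single bond.

What comes out? `CC(C)(C)[S:6][OH:4]` is the sulfenic acid: S6 holds the tert-butyl group and O4, and O4 holds the former H8. `[S:1]=[CH:8]c1ccoc1` is the thiocarbonyl compound: C8 holds the furan ring, one hydrogen and S1.

No structure was relaxed in a solvent model: each such model acts on the gas-phase geometries as they are; the level is B3LYP-D3(BJ)/def2-SVP throughout, and the kind of energy is electronic; the zero of every barrier is the reactant at its lowest located minimum. For this step the calculation gives a barrier of 16.0 kcal/mol in the gas phase and of 16.9 kcal/mol in a conductor-like polarizable continuum model of acetonitrile, and the shift is +0.9 kcal/mol. Across the 89 steps counted in this class, eight of ten shifts lie from +0.1 kcal/mol to +1.5 kcal/mol, around a median of +0.9 kcal/mol; this step belongs to those counted and lies within that span. Turning to a further step of this class, the estimate of the barrier in the conductor-like model of acetonitrile is the value in the gas phase plus 0.9 kcal/mol, in most cases within 0.8 kcal/mol, the farthest that the span runs from its median; such a margin leaves the continuum model's own error aside; more than half of the median shift is margin here (0.8 kcal/mol of 0.9 kcal/mol): the direction carries to a further step, the size much less so. For the step at hand, 16.0 kcal/mol plus 0.9 kcal/mol gives 16.9 kcal/mol, the very value computed in the conductor-like model of acetonitrile, to the tenth; with nothing added the gap would be 0.9 kcal/mol.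

How often such an estimate holds was counted on some computed cases of the class; for further cases it may hold less often.

Oxidised sulfur needs a larger basis than def2-SVP. B3LYP-D3(BJ)/def2-SVP puts this step's gas-phase barrier too low: on the same geometries ωB97M-V/def2-TZVP gives 27.0 kcal/mol.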